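Start with what sits around the reacting atoms. The step as drawn is `C[Si](C)(C)C[C:3]1=[CH:9][CH2:8][C:4]1=O>>C[Si](C)(C)C[C:3]([CH:9]=[CH2:8])=[C:4]=O`. The starting material holds a four-membered ring. C3 carries the trimethylsilylmethyl group and is double-bonded to C9, which bears one hydrogen. C8 is a plain methylene, and C4 is the carbonyl carbon, joined to both C3 and C8. On the right the ring is gone: C4-C8 breaks, C3-C9 drops to a single bond, C9-C8 rises to a double bond, and C4-C3 rises to a double bond. As drawn, from left to right, this step is an electrocyclic ring opening of a cyclobutenone to a vinylketene.

A chemist with only the drawing would ask first what the silicon group does. The forecaster assumed that the group on C3 would stay out of the bond changes and offer only weak donation. It reasoned that the silicon stood too far from C4-C8 to give any real help. The forecaster expected a barrier close to that of the plain cyclobutenone. It reasoned that the carbonyl carbon would weaken the neighbouring ring bond and that the conjugation of the forming vinylketene would help as well.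

The forecaster expected the energy won by opening the ring to be offset by two costs: making a ketene from a conjugated carbonyl, and trading a sigma bond for a pi bond. It judged that the ketene cost would slightly outweigh the gain, leaving the open vinylketene above the closed ring. The forecaster thought that the group on C3 would nudge the balance toward the product too weakly to change that.

Now for the energies: what follows is electronic energy at ωB97M-V/def2-TZVP on geometries from B3LYP-D3(BJ)/def2-SVP in the gas phase wherever nothing else is named, with each barrier counted from the reactant at its lowest located minimum. The ring opening faces a barrier in electronic energy above the reactant at its lowest located minimum at ωB97M-V/def2-TZVP//B3LYP-D3(BJ)/def2-SVP in the gas phase that comes to 30.5 kcal/mol. On the height of this climb, the blind forecast of 30.0 kcal/mol for the barrier in electronic energy above the reactant at its lowest located minimum at ωB97M-V/def2-TZVP//B3LYP-D3(BJ)/def2-SVP in the gas phase was 0.5 kcal/mol too low, which counts as a hit.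

Zero-point energy is the energy of vibration that a molecule keeps even in its lowest state. Counting it at both ends of the climb gives a barrier in electronic energy with zero-point energy above the reactant at its lowest located minimum at ωB97M-V/def2-TZVP//B3LYP-D3(BJ)/def2-SVP in the gas phase that comes to 28.7 kcal/mol. With thermal terms included, the step shows a barrier in enthalpy above the reactant at its lowest located minimum at ωB97M-V/def2-TZVP//B3LYP-D3(BJ)/def2-SVP in the gas phase that comes to 28.8 kcal/mol. Next comes a barrier in free energy (harmonic, 1 atm) above the reactant at its lowest located minimum at ωB97M-V/def2-TZVP//B3LYP-D3(BJ)/def2-SVP in the gas phase that comes to 28.5 kcal/mol. Handling the low modes separately brings a barrier in free energy (low modes after Grimme, 1 atm) above the reactant at its lowest located minimum at ωB97M-V/def2-TZVP//B3LYP-D3(BJ)/def2-SVP in the gas phase that comes to 28.6 kcal/mol. The other standard state then gives a barrier in free energy (low modes after Grimme, 1 M) above the reactant at its lowest located minimum at ωB97M-V/def2-TZVP//B3LYP-D3(BJ)/def2-SVP in the gas phase that comes to 28.6 kcal/mol.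

Now to where the step leads. The path ends with a reaction energy of 5.1 kcal/mol in electronic energy between the minima at the two ends of the path at ωB97M-V/def2-TZVP//B3LYP-D3(BJ)/def2-SVP in the gas phase. The same two ends show a reaction energy of 2.8 kcal/mol in electronic energy between the minima at the two ends of the path at B3LYP-D3(BJ)/def2-SVP in the gas phase. The two sides also have a reaction energy of 3.1 kcal/mol in electronic energy between the separate, relaxed molecules of the two sides at ωB97M-V/def2-TZVP//B3LYP-D3(BJ)/def2-SVP in the gas phase. The blind forecast of 4.0 kcal/mol for the reaction energy in electronic energy between the separate, relaxed molecules of the two sides at ωB97M-V/def2-TZVP//B3LYP-D3(BJ)/def2-SVP in the gas phase was 0.9 kcal/mol too high, which counts as a hit.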